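`C/[N+:6]([O-:4])=[CH:2]/C1CC1.CS(=O)(=O)[C:5]#[N:7]`

Watch a ring of five atoms: at the saddle point the reacting atoms C2, N6, O4, C5 and N7 form it, and the reaction as drawn carries all five labels: `C/[N+:6]([O-:4])=[CH:2]/C1CC1.CS(=O)(=O)[C:5]#[N:7]>>CS(=O)(=O)[C:5]1=[N:7][C@H:2](C2CC2)[N:6](C)[O:4]1`. The step drawn here, read from left to right, is a 1,3-dipolar cycloaddition of a nitrone to a nitrile.

The nitrone is `C/[N+:6]([O-:4])=[CH:2]/C1CC1`. Its reacting unit runs from C2 through N6 to O4. C2 is a carbon with one hydrogen, doubly bonded to N6. N6 carries a formal plus charge and a methyl group. O4 is bonded to N6 and to nothing else, and it carries a formal minus charge. The remaining group on C2 is a cyclopropyl group, a ring of three carbons, joined to C2 through one of those carbons.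

The nitrile is `CS(=O)(=O)[C:5]#[N:7]`. Its two reacting atoms are C5 and N7, joined by a triple bond. N7 is the bare end, with no group on it. C5 bears the methylsulfonyl group, attached through sulfur; that sulfur holds two oxygens and a methyl group, and none of these atoms takes part in the bonds that change.

Now read off the ends of each unit. The nitrone's ends are C2 and O4, and the nitrile's are C5 and N7. The drawn product pairs the carbon of the nitrone with the nitrogen of the nitrile, and the oxygen of the nitrone with the carbon of the nitrile: C2-N7 forms and O4-C5 forms. Those are the two new bonds. C2-N6 drops to a single bond. N7-C5 goes from a triple bond to a double bond. N6-O4 is drawn as a single bond on both sides. No bond is drawn as lost, and every atom of both molecules ends up in the one product, `CS(=O)(=O)[C:5]1=[N:7][C@H:2](C2CC2)[N:6](C)[O:4]1`.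

Walk around that product. Its ring has five members: O4, C5, N7, C2 and N6. C5 keeps the methylsulfonyl group and has three neighbours, with O4 as the new one. N7 has two neighbours, C5 and C2, and carries no group of its own. C2 keeps its hydrogen and its cyclopropyl group and has four different neighbours, which makes it a stereocentre, drawn here as one configuration. N6 keeps its methyl group and has three single bonds. The formal charges on N6 and O4 are gone, and the product is drawn with none.

A bond's progress is the share made of its change in Wiberg bond order from end to end of the path; the energies, electronic, in the gas phase, at B3LYP-D3(BJ)/def2-SVP, count from the complex of the two partners. The step has a barrier of 15.1 kcal/mol and a reaction energy of -14.7 kcal/mol. The saddle point in numbers: C2-N7 2.15 Å (bond order 0.33) and O4-C5 1.76 Å (bond order 0.51). At the saddle point the two forming bonds have come 40% of their way on the mean; its class, 60 steps computed alike, has a median of 40%, with eight of ten from 36% to 42%: this step lies inside that span. These steps split at their median reaction energy, -16.6 kcal/mol: the more downhill half has its saddle points at a median of 39%, the other half at 41%: in this class the bonds have come less far at the saddle points of the more downhill steps; this step is of the less downhill half. Beside two other classes computed alike, from the most downhill on, each with its median reaction energy and the median of how far the bonds have come at its saddle points: 44 steps of the kind an uncatalysed four-centre hydrosilylation of a carbonyl group: -36.5 kcal/mol, 42%; this step's own class, 60 steps: -16.6 kcal/mol, 40%; 167 steps of the kind a [2+2] cycloreversion of a beta-lactone to a ketene and a carbonyl compound: +25.3 kcal/mol, 62%. In this step's class the bonds have come within 4 points of the class's median in eight of ten or more of the steps: so much to allow for on a next step of the class; less far the more downhill that next step is.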